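We start from the reaction as drawn: `C[N+:3](C)([CH2:6][CH:2]=[CH2:1])[O-:8]>>C[N:3](C)[O:8][CH2:1][CH:2]=[CH2:6]`. Of the atoms in the amine oxide group and the allyl group, whose charge turns most negative on the way to the transition state?

As drawn, the reactant is an amine oxide: a nitrogen with formal positive charge holds two methyl groups, an allyl group and an oxygen with formal negative charge. The product is an allyl ether of a dimethylated hydroxylamine, all atoms formally neutral. C1-O8 forms, C6-N3 breaks, and the double bond of the allyl group is drawn at its other end.

Atom by atom, the IAO charge, at B3LYP-D3(BJ)/def2-SVP, in e at the reactant end of the path, then at the transition state, then at the product end: C1 -0.25, -0.19, -0.03; C2 -0.16, -0.18, -0.14; C6 -0.16, -0.25, -0.28; N3 0.29, 0.16, -0.09; O8 -0.71, -0.46, -0.34.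

N3 is the nitrogen that holds the two methyl groups, the allylic methylene C6 and the oxide oxygen, and among the labelled atoms N3 has become more negative by 0.13 e on the way to the transition state, more than any other. O8 is that oxide oxygen, bonded only to N3 in the reactant, and among the labelled atoms O8 has become more positive by 0.25 e on the way to the transition state, more than any other.

Once more in the order reactant end of the path, transition state, product end, the bonds that change have these Wiberg orders (IAO basis, at B3LYP-D3(BJ)/def2-SVP): C1-O8 0.03, 0.32, 0.95; C6-N3 0.87, 0.35, 0.00; C2-C6 1.04, 1.42, 1.97; C1-C2 1.95, 1.54, 1.02.

C6-N3 ties the allylic methylene to the nitrogen, while C1-O8 joins the terminal methylene of the vinyl group to the oxygen; at the transition state C6-N3, which breaks, has gone through 60% of its change in bond order, the most among the bonds that form or break, and C1-O8, which forms, through 31%, the least.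

Over the bonds that form or break (C1-O8 and C6-N3), and not over those that only change their order, the synchronicity at the transition state comes to 0.69; at 1 all of them would have gone through the same share of their change in bond order.

The transition state has a single imaginary frequency of 202i cm-1; of the stretching of the two forming and breaking bonds in that mode C1-O8 makes up the largest share, 62%.

For this passage of the allyl group from N3 to O8 the calculation gives a barrier of 23.4 kcal/mol in electronic energy above the reactant at its lowest located minimum at ωB97M-V/def2-TZVP//B3LYP-D3(BJ)/def2-SVP in the gas phase.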